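Consider `O[CH:2]=[CH2:10].C=[C:7](C)[C:4](=O)CC>>C=[C:7](C)[CH:2](O)[CH2:10][C:4](=O)CC`, the first reaction, and `[H]/N=C(/N=[CH:12]/C)OC.[O:11]=[CH2:5]>>[H]/N=C(/N=[C:12](/C)[O:11][CH3:5])OC`, the second reaction. Which barrier stands higher, the one for vinyl alcohol inserting into a carbon-carbon bond of an unsaturated ketone or the one for formaldehyde inserting into a carbon-hydrogen bond at an imine carbon, and does the answer stay the same between electronic energy and free energy?

The first reaction starts from vinyl alcohol and an unsaturated ethyl ketone. In vinyl alcohol a hydroxyl group sits on C2, and C2 is doubly bonded to the methylene carbon C10. The ketone has its carbonyl carbon C4 flanked by an ethyl group and by C7, and C7 is an alkene carbon that carries a methyl group and a terminal methylene. The single bond between the carbonyl carbon and the alkene carbon is the one that opens: C4-C7 breaks. In the same step C2-C7 forms, C10-C4 forms, and C2-C10 drops to a single bond. At the transition state the reacting atoms C2, C7, C4 and C10 form a ring of four atoms. The product is an open chain. The carbonyl group remains with its ethyl group, but C4 now has the methylene C10 as its neighbour where C7 stood. C10 is bonded to C2, which has become a saturated carbon bearing the hydroxyl group, a hydrogen and the alkene carbon C7. The alkene and the ketone, directly joined at the start, now stand apart with C2 and C10 between them. The enol double bond has gone, and a secondary alcohol is there that was absent at the start.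

The second reaction starts from formaldehyde and an open chain with two nitrogens. In that chain a middle carbon bears a methoxy group, an imino nitrogen with its own hydrogen, and a nitrogen that is doubly bonded in turn to C12. C12 carries a methyl group and the hydrogen H12. Formaldehyde contributes its carbon C5 and its oxygen O11, joined by a double bond. C12-H12 breaks, C5-H12 forms and C12-O11 forms in the same step, and C5-O11 drops to a single bond. At the transition state C12, H12, C5 and O11 form a ring of four atoms. The product keeps the carbon-nitrogen double bond at C12, but C12 now bears O11 in the place of H12. O11 is bonded to C5, and C5 has taken up H12, which makes a new methoxy group. The nitrogen in the chain now stands between two carbons that each bear a methoxy group.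

Read side by side, the two drawings share their bookkeeping: each reaction forms two bonds, breaks one and takes one double bond down to a single bond, and in each the reacting atoms make a ring of four atoms at the transition state. The ring atoms of the first reaction are all carbon, and its broken bond joins carbon to carbon. In the second reaction the ring holds two carbons, an oxygen and a hydrogen, and its broken bond joins carbon to hydrogen. The double bond given up in the first reaction is a carbon-carbon one, and the one given up in the second reaction is a carbon-oxygen one. A carbonyl group remains in the first product and is gone from the second.

The drawings also part on where the bonds to hydrogen sit: in the second reaction a hydrogen is among the atoms whose bonds form or break, in the first reaction none is; both start from two molecules and end as one; the two are paired because their electronic barriers lie within 5.0 kcal/mol, their heavy atoms within three, they share no molecule and are not of one class. The first reaction's drawing holds a hydroxyl group, a ketone and an alkene; the second reaction's drawing holds methoxy groups, carbon-nitrogen double bonds and the carbonyl group of formaldehyde.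

All barriers here stand at ωB97M-V/def2-TZVP on geometries from B3LYP-D3(BJ)/def2-SVP in the gas phase; each barrier is counted from the separated molecules. Zero-point and thermal terms come from a frequency calculation at B3LYP-D3(BJ)/def2-SVP, at 298.15 K.

The barrier of the first reaction, kind by kind, in kcal/mol: 63.4 (electronic energy), 64.2 (with zero-point energy), 63.2 (enthalpy), 77.7 (free energy, harmonic, 1 atm), 75.5 (free energy, low modes after Grimme, 1 M).

The barrier of the second reaction, kind by kind, in kcal/mol: 64.7 (electronic energy), 64.7 (with zero-point energy), 63.8 (enthalpy), 75.5 (free energy, harmonic, 1 atm), 74.1 (free energy, low modes after Grimme, 1 M).

Moving the standard state from 1 atm to 1 M lowers both free-energy barriers by 1.9 kcal/mol at 298.15 K (RT ln 24.46): in each reaction two molecules become one saddle point. The low modes' treatment after Grimme moves the first reaction's barrier by about -0.2 and the second's by about +0.5 kcal/mol in the last step, apart from the standard state.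

The second reaction's barrier is the higher by 1.3 kcal/mol in electronic energy and the lower by 1.4 kcal/mol in free energy (low modes after Grimme, 1 M): the two have changed places. Zero-point energy gives +0.8, the step to enthalpy -0.1, the step to free energy +2.8 and the last step -0.8 kcal/mol to the first reaction's barrier less the second's; a plus raises the first reaction's barrier against the second's. The largest of the four parts is that of the step to free energy; that step leads in 42 of every 100 pairs of this kind (a hydrogen at the changing bonds in one reaction alone; both from two molecules to one) chosen as this one is, computed alike, in which one step leads at all; the step to free energy and the last step pull against each other. Going from enthalpy to free energy (harmonic, 1 atm) moves the first reaction's barrier by +14.5 and the second reaction's by +11.7 kcal/mol: the first reaction's step is the higher by 2.8 kcal/mol. The first reaction's step from enthalpy to free energy (harmonic, 1 atm), +14.5 kcal/mol, by its parts: +10.8 from translation, +5.9 from rotation, -2.2 kcal/mol from vibrations. The second reaction's step from enthalpy to free energy (harmonic, 1 atm), +11.7 kcal/mol, by its parts: +10.5 from translation, +4.3 from rotation, -3.1 kcal/mol from vibrations. The gap between the two steps comes from the motion of whole molecules (translation and rotation), 1.9 kcal/mol, and, the same way, from the vibrations, 0.9 kcal/mol; in 82 of 100 pairs of this kind in which this step leads the larger of the two differences comes from the motion of whole molecules. In this pair, as in 67 of 100 of its kind, the lower zero-point step is that of the reaction with a hydrogen among the atoms whose bonds form or break; here every pair of the kind is counted, whichever step leads, and only the two zero-point steps are compared.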